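The question is what happens, bond by bond, on the path from the reactant end to the product end of `C/[N+:5]([O-:8])=[CH:9]/c1cccc(C(F)(F)F)c1.C[C:6]#[CH:3]>>C[N:5]1[O:8][CH:3]=[C:6](C)[C@H:9]1c1cccc(C(F)(F)F)c1`. At the reactant end the two molecules are separate, and every bond stands as drawn on the left. The step drawn here, read from left to right, is a 1,3-dipolar cycloaddition of a nitrone to an alkyne. In the nitrone, N5 carries a methyl group, a formal positive charge, O8 with its formal negative charge, and a double bond to C9. C9 bears one hydrogen and a benzene ring with a trifluoromethyl group in the meta position. The alkyne is propyne: C6 bears the methyl group, C3 bears a hydrogen, and a triple bond joins the two. Comparing the two sides of the drawing, two bonds form: C9-C6 and O8-C3. The new ring has five atoms, N5, O8, C3, C6 and C9, and no formal charges stand on it. In that ring C9-N5 drops to a single bond, and C6-C3 is drawn as a double bond. N5-O8 is drawn as a single bond on both sides. The methyl group of the alkyne ends up on C6, next to C9, and the hydrogen on C3, next to O8.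

For the path, energies are given in electronic energy at B3LYP-D3(BJ)/def2-SVP in the gas phase and a barrier is counted from the complex of the two partners, unless something else is named. Further, by bond order is meant the Wiberg bond order in the IAO basis. Where does the transition state lie? 41% of the stretch of the path in which the bonds change lies before the transition state. The atoms to look at there are C9, C6, O8 and C3. At 41% of the stretch of the path in which the bonds change, the electronic energy at B3LYP-D3(BJ)/def2-SVP in the gas phase is 20.6 kcal/mol above the complex of the two partners, with C9-C6 at 2.23 Å (bond order 0.32), O8-C3 at 2.03 Å (0.37). Which of the two new bonds has come further at this point? At the transition state, O8-C3 and C9-C6 are about equally far along. How far have they come in bond order? At the transition state the two forming bonds stand, on average, at 34% of their change in bond order; under 40% counts as early and over 60% as late, so it is early; the per cent of the stretch measures something else, the place on the way. How high is the barrier? The calculation gives a barrier of 20.6 kcal/mol in electronic energy above the complex of the two partners at B3LYP-D3(BJ)/def2-SVP in the gas phase, with a barrier of 22.6 kcal/mol in electronic energy above the complex of the two partners at ωB97M-V/def2-TZVP//B3LYP-D3(BJ)/def2-SVP in the gas phase beside it.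

Do C9-C6 and O8-C3 change together or one after the other? Along the path C9-C6 and O8-C3 change together. C9-C6 is half changed at 53% of the stretch of the path in which the bonds change, and O8-C3 is half changed at 53% of that stretch. Along the path the bonds change in one stage.

The bonds to look at again are C9-C6 and O8-C3. At 99% of the stretch of the path in which the bonds change, the electronic energy at B3LYP-D3(BJ)/def2-SVP in the gas phase is 27.1 kcal/mol below the complex of the two partners, with C9-C6 at 1.58 Å (bond order 0.93), O8-C3 at 1.42 Å (1.00). From the point at 99% of that stretch the energy has 8.2 kcal/mol yet to fall to the minimum at the product end of the path. The whole step comes out with a -35.3 kcal/mol reaction energy in electronic energy between the minima at the two ends of the path at B3LYP-D3(BJ)/def2-SVP in the gas phase.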